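Read the groups on the reacting atoms straight off the drawing: `C/[CH:1]=[N:5]\O[C:2](=O)[C:3](=O)O>>C[CH:1]([N:5]1O[C:2]1=O)[C:3](=O)O`. This step is classed by the bonds that change in it: a carbon-carbon bond forms, a carbon-nitrogen bond forms, a carbon-carbon bond breaks and a carbon-nitrogen double bond becomes a single bond; the other members are steps that start from one molecule, taken from a public data set and computed anew, that share this pattern. The class takes in which changing bonds share an atom and leaves out all else in a structure; in size the members go up to 10 non-hydrogen atoms.

What do you see at C1? It carries a methyl group and one hydrogen, and its double bond runs to N5. And at N5? There is no hydrogen on it, and its other neighbour is an oxygen, which is joined to C2, a carbonyl carbon. C2 is bonded directly to C3, the carbon of a carboxylic acid group. You are looking at the oxime of acetaldehyde, with oxalic acid joined to the oxime oxygen as an ester through one of its two carboxyl ends, and the other end left as the free acid.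

Which bonds change in this one step? C2-C3 breaks and C1-C3 forms, which moves the carboxylic acid group from C2 to C1. N5-C2 is the other new bond, and C1-N5 drops to a single bond. What is new in the product? You now have a ring of three atoms, made up of N5, the oxygen and the carbonyl carbon C2. C1 now bears the methyl group, one hydrogen, the acid group and N5.

The geometries come from B3LYP-D3(BJ)/def2-SVP; the barriers, electronic energies in the gas phase, count from the minimum at the reactant end of the path. Between B3LYP/def2-SVP and B3LYP-D3(BJ)/def2-SVP this step's barrier moves by -2.0 kcal/mol: from 90.9 kcal/mol to 88.9 kcal/mol. In its class, 101 steps computed alike, the same change comes to -0.6 kcal/mol in the median and to between -1.7 kcal/mol and 0.0 kcal/mol in eight of ten: this step lies under the lower end of that span. Here the allowance outweighs the class's median move, -0.6 kcal/mol; take the barrier at B3LYP/def2-SVP of a next step computed alike and add the median of its class; the barrier at B3LYP-D3(BJ)/def2-SVP should lie within 1.1 kcal/mol of that: of the steps counted, eight of ten or more bear that out. If nothing is added, this step's barrier at B3LYP/def2-SVP is 2.0 kcal/mol off the one at B3LYP-D3(BJ)/def2-SVP; once the median is added the distance is 1.4 kcal/mol (the sum: 90.3 kcal/mol): outside the allowance. The 101 steps counted include this step.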